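Bonds to make and break in `COC(=O)[CH2:7][CH2:4][S@:2](C)=[O:3]>>COC(=O)[CH:7]=[CH2:4].C[S:2][OH:3]`: H7-O3 forms, H7-C7 breaks, C4-S2 breaks. That makes one bond formed and two broken, all within a single molecule of reactant.

As drawn, from left to right, this step is a sulfoxide syn elimination.

Reading the reactant along its chain: a methoxy group sits on the carbonyl carbon, which is bonded to C7, and C7 is bonded to C4, which is bonded to S2. The molecule is a methyl ester with a sulfoxide at the other end of a two-carbon chain. C7 is the methylene next to the ester carbonyl. It carries two hydrogens; H7 is one of them, and the other is unlabelled and keeps its place. C4 is the second methylene, bonded to C7 and S2, and its two hydrogens are unlabelled as well. S2 carries three groups as drawn: C4, a methyl group and O3, with a double bond drawn to O3. The drawing also fixes its configuration, so S2 is a stereocentre. O3 has S2 as its one neighbour. The drawing shows no formal charges. The named atoms therefore lie along one chain: H7 on C7, C7 on C4, C4 on S2, O3 on S2. The methoxy group, the carbonyl group and the methyl group on S2 have no bond that changes.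

One molecule gives two, and the break at C4-S2 is what separates them. Nine heavy atoms divide into six and three. C7-C4 rises to a double bond, which gives an alkene with the ester group on C7 and a methylene end at C4. S2-O3 drops to a single bond, and the other product is a sulfenic acid, in which O3 bears the former H7 and S2 keeps its methyl group and O3.

B3LYP-D3(BJ)/def2-SVP for energies, geometries and harmonic frequencies alike, an ideal gas at 298.15 K and 1 atm; in this class one molecule passes through the saddle point, and barriers count from the reactant at its lowest located minimum. A Gibbs free energy of activation adds to the electronic barrier the changes in zero-point energy, thermal enthalpy and, times minus the temperature, entropy. This reaction's barrier: 16.1 kcal/mol in electronic energy, 13.9 kcal/mol in free energy; the correction is -2.2 kcal/mol. Over 66 counted reactions of the class: a median of -4.0 kcal/mol, -4.8 kcal/mol to -3.1 kcal/mol for four in five; here it lies over that range. What to try on a further reaction of the class: take off 4.0 kcal/mol, allow a margin of 0.9 kcal/mol; at least four cases in five stayed inside that. 16.1 kcal/mol less 4.0 kcal/mol leaves 12.1 kcal/mol; computed: 13.9 kcal/mol; the gap, 1.8 kcal/mol, lies outside the margin.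

How often such an estimate holds was counted on some computed cases of the class; for further cases it may hold less often.

A basis as small as def2-SVP describes oxidised sulfur poorly. On the same geometries the more reliable ωB97M-V/def2-TZVP gives this step an electronic barrier of 25.3 kcal/mol.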